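Look at the two partners with me and read what hangs on the reacting atoms. The first is `C/[N+:8]([CH2-:5])=[CH:7]/C#N`. Its central N8 carries a formal positive charge and a methyl group. On one side of N8 stands C5, a bare methylene end with the formal negative charge; on the other stands C7, which bears one hydrogen and the cyano group. The second partner is `CS(=O)(=O)/[CH:4]=[CH:3]/C`. Here C4 and C3 share a double bond as drawn. C4 holds the methylsulfonyl group, C3 holds a methyl group, and the two groups are trans across that bond.

What has to happen to reach `CS(=O)(=O)[C@@H:4]1[C@@H:7](C#N)[N:8](C)[CH2:5][C@H:3]1C`? C7-C4 forms and C5-C3 forms. That joins the three-atom unit C5, N8, C7 to the two alkene carbons, so a five-membered ring closes, a ring with one nitrogen in it. Within the alkene, C4-C3 drops to a single bond, and within the three-atom unit, so does N8-C7. Notice who meets whom: the carbon with the cyano group bonds to the carbon with the sulfonyl group, and the methylene end bonds to the carbon with the methyl group. The transition state has the endo shape.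

Now the open questions. Where along the path does the transition state lie? How high is it? Does the path run in one stage or in several? And where does each of the two new bonds reach its midpoint?

Two conventions, then we walk. On bonding, the bond orders are of Wiberg's kind, in the IAO basis. On energies, what follows is electronic energy at B3LYP-D3(BJ)/def2-SVP in the gas phase wherever nothing else is named, with each barrier counted from the complex of the two partners.

Start at the reactant end and look at the two gaps between the partners: at 1% of the stretch of the path in which the bonds change the electronic energy at B3LYP-D3(BJ)/def2-SVP in the gas phase is 2.0 kcal/mol above the complex of the two partners, with C7-C4 at 2.85 Å (bond order 0.06), C5-C3 at 2.77 Å (0.09).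

Where is the top? In the calculation, the transition state comes at 35% of the stretch of the path in which the bonds change, and judged by how far the bond changes have come, the transition state is early. How high is it? The path's own level yields a barrier in electronic energy above the complex of the two partners at B3LYP-D3(BJ)/def2-SVP in the gas phase that comes to 4.6 kcal/mol. A single-point energy on the same geometry returns a barrier in electronic energy above the complex of the two partners at ωB97M-V/def2-TZVP//B3LYP-D3(BJ)/def2-SVP in the gas phase that comes to 6.1 kcal/mol.

Is there any stop on the way across? As for the form of the profile, the path has a single stage.

Next, follow each new bond to its midpoint. For the bond at the methylene end, C5-C3 is half changed at 47% of the stretch of the path in which the bonds change. For the bond between the two carbons with the cyano and sulfonyl groups, C7-C4 is half changed at 64% of that stretch.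

Finally, go over to the product side and look once again at the same two distances and their bond orders, now with the ring closing: at 77% of the stretch of the path in which the bonds change the electronic energy at B3LYP-D3(BJ)/def2-SVP in the gas phase is 14.6 kcal/mol below the complex of the two partners, with C7-C4 at 2.11 Å (bond order 0.61), C5-C3 at 1.68 Å (0.88).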